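As drawn, `CC(C)(C)O[C:9]1=[C:7](C(F)(F)F)[CH2:4][S:2](=O)(=O)[CH2:1]1>>CC(C)(C)O[C:9]([C:7](C(F)(F)F)=[CH2:4])=[CH2:1].O=[S:2]=O` has a tert-butoxy group on C9, attached through its oxygen, and a trifluoromethyl group on C7. C7 and C9 are the two carbons of the ring double bond. C4 is the methylene carbon next to C7, C1 the methylene carbon next to C9, and each of them carries two hydrogens and nothing else beyond its ring bonds. Between these two methylene carbons stands S2, which bears two oxygens, both doubly bonded. The starting material is a cyclic sulfone, with a five-membered ring of four carbons and one sulfur.

The reaction pulls the sulfur out of this ring and makes no new link between atoms that were apart. C4-S2 breaks and C1-S2 breaks in the same step, which opens the ring and sends S2 off with both its oxygens as sulfur dioxide. The other product is an open-chain diene with four carbons in a row. What is new in it is the placing of its double bonds: C4-C7 rises to a double bond, C9-C1 rises to a double bond, and C7-C9 drops to a single bond, which leaves C4 and C1 as methylene ends.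

The numbers of 32 reactions of our own computing, each, as drawn, a cheletropic loss of sulfur dioxide from a 3-sulfolene to a diene, stand together on a card (a summary in numbers, counted over reactions of one class) of this reaction's class; these reactions all start from a 3,4-disubstituted 3-sulfolene with a methoxy, methoxycarbonyl, phenyl or trifluoromethyl group on a double-bond carbon of the ring; their size: 14 to 20 non-hydrogen atoms in all. From member to member of the card the group on the other double-bond carbon changes. Energies are electronic energies at ωB97M-V/def2-TZVP//B3LYP-D3(BJ)/def2-SVP in the gas phase; a barrier counts from the minimum at the reactant end of the path. Half of the card's barriers lie under 33.7 kcal/mol, half over it; the middle eight tenths reach from 33.2 kcal/mol to 35.6 kcal/mol. Tried on its own members, each left out in turn, the median of the others misses the calculated barrier by 1.3 kcal/mol on the mean; 81% of these estimates lie within two kcal/mol. Made without this reaction, the estimate is 33.6 kcal/mol. This reaction's barrier from the calculation itself is 33.8 kcal/mol. This barrier lies inside the span in which eight of ten of the card's barriers lie. The estimate came out 0.2 kcal/mol too low, a miss smaller than the card's mean error of 1.3 kcal/mol. The two breaking bonds go by length on the card: the shorter of each reaction with the shorter ones, the longer with the longer; at the saddle point, for the shorter breaking bond (C1-S2 here) eight of ten of the card's reactions have 2.09 Å to 2.30 Å, the card estimates 2.23 Å, and the calculation gives 2.10 Å; for the longer breaking bond (C4-S2 here) eight of ten of the card's reactions have 2.35 Å to 2.45 Å, the card estimates 2.40 Å, and the calculation gives 2.42 Å.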